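`CC(=O)/[CH:1]=[N+:8](/C)[O-:9].CCS(=O)(=O)[C:3]#[N:2]`

Two bonds have to be made, C1-N2 and O9-C3, and the sceptic's first task is to look at what carries them: `CC(=O)/[CH:1]=[N+:8](/C)[O-:9].CCS(=O)(=O)[C:3]#[N:2]>>CCS(=O)(=O)[C:3]1=[N:2][C@@H:1](C(C)=O)[N:8](C)[O:9]1`. As drawn, from left to right, this step is a 1,3-dipolar cycloaddition of a nitrone to a cyano group. What can be read off the drawing? C1 bears the acetyl group, N8 bears the methyl group, and in the nitrone N8 has the positive formal charge and O9 the negative one. C3 bears the ethylsulfonyl group. C1-N8 drops to a single bond. N2-C3 is a triple bond on the left of the arrow and a double bond on the right. In the product, C3, N2, C1, N8 and O9 make up a ring of five atoms.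

The saddle point of this step and the minima on both sides were optimised at B3LYP-D3(BJ)/def2-SVP. At the saddle point the reacting atoms form a ring of five atoms. What has to be known next? What height belongs to this saddle point at the level of its own geometry, what do other levels give on those same structures, and how far does each of them stand from the first number?

Unless the sentence names something else, read every energy as electronic energy at B3LYP-D3(BJ)/def2-SVP in the gas phase and every barrier as measured from the separated molecules. This saddle point carries a barrier of 3.9 kcal/mol above the separated molecules, in electronic energy at B3LYP-D3(BJ)/def2-SVP in the gas phase. What do single points on the same structures say? One of them yields a barrier of 12.8 kcal/mol above the separated molecules, in electronic energy at B3LYP/def2-SVP//B3LYP-D3(BJ)/def2-SVP in the gas phase. A change of basis set brings a barrier of 10.8 kcal/mol above the separated molecules, in electronic energy at B3LYP-D3(BJ)/def2-TZVP//B3LYP-D3(BJ)/def2-SVP in the gas phase. A separate functional with its own basis set returns a barrier of 5.9 kcal/mol above the separated molecules, in electronic energy at M06-2X/6-311+G(d,p)//B3LYP-D3(BJ)/def2-SVP in the gas phase.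

The barrier is one question; the two ends of the path are another. What lies between them? The level of the geometry has a reaction energy that comes to -28.7 kcal/mol between the separate, relaxed molecules of the two sides, in electronic energy at B3LYP-D3(BJ)/def2-SVP in the gas phase. The first single point has a reaction energy that comes to -21.3 kcal/mol between the separate, relaxed molecules of the two sides, in electronic energy at B3LYP/def2-SVP//B3LYP-D3(BJ)/def2-SVP in the gas phase. The second one has a reaction energy that comes to -21.3 kcal/mol between the separate, relaxed molecules of the two sides, in electronic energy at B3LYP-D3(BJ)/def2-TZVP//B3LYP-D3(BJ)/def2-SVP in the gas phase. The third one has a reaction energy that comes to -31.5 kcal/mol between the separate, relaxed molecules of the two sides, in electronic energy at M06-2X/6-311+G(d,p)//B3LYP-D3(BJ)/def2-SVP in the gas phase.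

A careful reader now asks for the distance between each barrier and the one at the level of the geometry, level by level. For the first single point, in electronic energy in the gas phase, the change from B3LYP-D3(BJ)/def2-SVP to B3LYP/def2-SVP//B3LYP-D3(BJ)/def2-SVP raises the barrier, counted from the separated molecules, by 8.9 kcal/mol. For the second, in electronic energy in the gas phase, the change from B3LYP-D3(BJ)/def2-SVP to B3LYP-D3(BJ)/def2-TZVP//B3LYP-D3(BJ)/def2-SVP raises the barrier, counted from the separated molecules, by 6.9 kcal/mol. For the third, in electronic energy in the gas phase, the change from B3LYP-D3(BJ)/def2-SVP to M06-2X/6-311+G(d,p)//B3LYP-D3(BJ)/def2-SVP raises the barrier, counted from the separated molecules, by 2.0 kcal/mol.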